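Let us write the step across the board: `C[N+:2](=[CH2:7])[N-:5]C(=O)C(F)(F)F.c1coc(C[C:3]#[CH:8])n1>>C[N:2]1[CH2:7][CH:8]=[C:3](Cc2ncco2)[N:5]1C(=O)C(F)(F)F`. The forecaster thought at once of the two ends of the left-hand molecule, with C7 as the electrophilic end and N5 as the nucleophilic end. The step drawn here, read from left to right, is a 1,3-dipolar cycloaddition of an azomethine imine to an alkyne. Partner A is `[CH2:7]=[N+:2](C)[N-:5]C(=O)C(F)(F)F`, which bears N2, N5 and C7, and partner B is `[CH:8]#[C:3]Cc1ncco1`, which bears C3 and C8. Two bonds form: C7-C8 and N5-C3. The product holds a five-membered ring. The trifluoroacetyl group stands on N5. C3 carries the methylene link to the oxazole ring, and C8 is the terminal carbon of the alkyne.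

We stay with the forecaster's reasoning for a while before any number goes up. The forecaster reasoned that the trifluoroacetyl group would pull electron density from N5 and blunt its nucleophilicity. It reasoned that the alkyl substituent on C3 would put the larger occupied-orbital coefficient on C8. The forecaster concluded that the main orbital interaction would run between C7 and C8. The forecaster expected C7-C8 to be the more advanced bond at the transition state. The forecaster expected N5-C3 to stay noticeably longer because N5 would be deactivated and C3 would be the substituted alkyne carbon. The forecaster guessed a length for each of the two bonds on that reasoning.

The forecaster judged the alkyne to be unactivated and the dipole to be moderately stabilised by the acyl group. It expected the free-energy cost of bringing the partners into an ordered cyclic arrangement to add to the electronic barrier. The forecaster guessed one figure for the barrier above the prereactive complex. The forecaster pictured forming bonds that would still be long and an alkyne that would have only begun to bend. It also expected one bond to be clearly engaged. The forecaster concluded that the transition state would be central.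

Now we turn to the calculation. The path runs in one stage. We start at the saddle point with the carbon-carbon contact. The optimised structure has C7-C8 at 2.25 Å at the transition state. The forecast of 2.20 Å for C7-C8 proved 0.05 Å too short, which counts as a hit. For the nitrogen-carbon contact the same structure shows N5-C3 at 2.35 Å. The forecast of 2.45 Å for N5-C3 proved 0.10 Å too long, which counts as a hit. For scale, the board also needs C7-C8 at 1.51 Å at the product end of the path and N5-C3 at 1.43 Å.

Next come the energies, and we fix the convention before writing any of them down. Unless something else is named, barriers are counted from the complex of the two partners and given in free energy (low modes after Grimme, 1 atm), in the gas phase, at B3LYP-D3(BJ)/def2-TZVP//B3LYP-D3(BJ)/def2-SVP. The frontier orbitals of the two partners are a good place to begin. Partner A brings the HOMO of partner A at -6.7 eV at B3LYP-D3(BJ)/def2-SVP and the LUMO of partner A at -2.2 eV at B3LYP-D3(BJ)/def2-SVP. Partner B brings the HOMO of partner B at -6.8 eV at B3LYP-D3(BJ)/def2-SVP and the LUMO of partner B at -0.3 eV at B3LYP-D3(BJ)/def2-SVP. The gap from the HOMO of partner B to the LUMO of partner A at B3LYP-D3(BJ)/def2-SVP, 4.7 eV, is smaller than the gap from the HOMO of partner A to the LUMO of partner B at B3LYP-D3(BJ)/def2-SVP, 6.4 eV. Bending both partners into their saddle-point shapes has a price. The electronic distortion energy of partner A at B3LYP-D3(BJ)/def2-SVP in the gas phase, 21.5 kcal/mol, is larger than that of partner B, 8.1 kcal/mol. Set against this price we write an electronic interaction energy of -24.4 kcal/mol between the two distorted partners at the transition state at B3LYP-D3(BJ)/def2-SVP in the gas phase. The path as a whole comes with a reaction energy of -50.7 kcal/mol at B3LYP-D3(BJ)/def2-TZVP//B3LYP-D3(BJ)/def2-SVP in the gas phase, in free energy (low modes after Grimme, 1 atm), between the minima at the two ends of the path. Now the pass itself. One figure for it is a 5.3 kcal/mol barrier at B3LYP-D3(BJ)/def2-SVP in the gas phase, in electronic energy, above the separated molecules. The figure we came for is a 10.6 kcal/mol barrier at B3LYP-D3(BJ)/def2-TZVP//B3LYP-D3(BJ)/def2-SVP in the gas phase, in free energy (low modes after Grimme, 1 atm), above the complex of the two partners. The blind forecast of 22.0 kcal/mol for the barrier in free energy (low modes after Grimme, 1 atm) above the complex of the two partners at B3LYP-D3(BJ)/def2-TZVP//B3LYP-D3(BJ)/def2-SVP in the gas phase proved 11.4 kcal/mol too high.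

We leave the energies and look at the electrons at the saddle point. By bond order is meant the Wiberg bond order in the IAO basis, by charge the IAO charge, at B3LYP-D3(BJ)/def2-SVP. At C7 we set a charge of -0.20 e on C7 at the reactant end of the path beside a charge of -0.15 e on C7 at the transition state. At N5 we set a charge of -0.35 e on N5 at the reactant end of the path beside a charge of -0.31 e on N5 at the transition state. Between the partners the saddle point shows a net charge of -0.02 e on partner A at the transition state and a net charge of 0.02 e on partner B at the transition state. Then the bonds themselves. The bond order of N5-C3 at the transition state, 0.20, is smaller than that of C7-C8, 0.29. C7-C8 has covered 28% of the way to its product bond order at the transition state, and N5-C3 has covered 19% of the way to its product bond order. The bonds drawn as multiple in the partners carry a bond order of 1.46 for C7-N2 and a bond order of 2.58 for C8-C3. The calculation also reports a synchronicity of 0.80 at the transition state. How far has the whole event come at this point? The two forming bonds have made 23% of their change in bond order on average at the transition state. The blind forecast that the transition state would be central does not hold: the transition state is early.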